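What is the barrier of the step `C1CC1/[CH:2]=[CH:5]/[CH:9]=[CH2:4].N#C[C:7]#[C:1]C#N>>N#C[C:7]1=[C:1](C#N)[C@H:2](C2CC2)[CH:5]=[CH:9][CH2:4]1`, and what does the word barrier stand for here?

C2 bears the cyclopropyl group and C4 is a methylene end, while C5 and C9 stand between them and carry only hydrogen. C1 and C7 are the carbons of the triple bond, and each carries a cyano group. The bonds C2-C1 and C4-C7 form, and a six-membered ring closes. C9-C5 rises to a double bond, C4-C9 drops to a single bond, C5-C2 drops to a single bond, and C7-C1 stays in the ring as a double bond.

As drawn, from left to right, this step is a Diels-Alder reaction with an alkyne as the dienophile.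

The forecaster reasoned that the two cyano groups would lower the empty orbital of the alkyne and that the cyclopropyl group would raise the filled orbital of the diene. Such a pairing should make the addition facile. Bending the diene toward the alkyne should cost some energy, and the transition state should come early. The forecaster argued that trading pi bonds for new sigma bonds should release a great deal of energy.

Throughout, unless something else is named, barriers are counted from the separated molecules and given in electronic energy, in the gas phase, at ωB97M-V/def2-TZVP//B3LYP-D3(BJ)/def2-SVP. The calculation finds a 13.5 kcal/mol barrier at ωB97M-V/def2-TZVP//B3LYP-D3(BJ)/def2-SVP in the gas phase, in electronic energy, above the separated molecules. The blind forecast of 15.0 kcal/mol for the barrier in electronic energy above the separated molecules at ωB97M-V/def2-TZVP//B3LYP-D3(BJ)/def2-SVP in the gas phase proved 1.5 kcal/mol too high, which counts as a hit.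

Zero-point energy is the first term to enter, and it brings a 14.7 kcal/mol barrier at ωB97M-V/def2-TZVP//B3LYP-D3(BJ)/def2-SVP in the gas phase, in electronic energy with zero-point energy, above the separated molecules. The enthalpy of activation is the difference in enthalpy between the saddle point and the separated molecules, with zero-point and thermal energy included. Next comes a 14.0 kcal/mol barrier at ωB97M-V/def2-TZVP//B3LYP-D3(BJ)/def2-SVP in the gas phase, in enthalpy, above the separated molecules. In free energy the saddle point has a 26.1 kcal/mol barrier at ωB97M-V/def2-TZVP//B3LYP-D3(BJ)/def2-SVP in the gas phase, in free energy (harmonic, 1 atm), above the separated molecules. Treating the low modes apart yields a 26.5 kcal/mol barrier at ωB97M-V/def2-TZVP//B3LYP-D3(BJ)/def2-SVP in the gas phase, in free energy (low modes after Grimme, 1 atm), above the separated molecules. A change of standard state leads to a 24.2 kcal/mol barrier at ωB97M-V/def2-TZVP//B3LYP-D3(BJ)/def2-SVP in the gas phase, in free energy (harmonic, 1 M), above the separated molecules and a 24.6 kcal/mol barrier at ωB97M-V/def2-TZVP//B3LYP-D3(BJ)/def2-SVP in the gas phase, in free energy (low modes after Grimme, 1 M), above the separated molecules.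

The electronic energy can also be taken again on unchanged geometries. On the geometries optimised at B3LYP-D3(BJ)/def2-SVP, the saddle point's and those of the minima on both sides, the barrier in electronic energy above the separated molecules in the gas phase comes to 8.5 kcal/mol at B3LYP-D3(BJ)/def2-SVP, 17.1 kcal/mol at B3LYP/6-31G(d), 11.7 kcal/mol at M06-2X/6-311+G(d,p), 12.3 kcal/mol at ωB97X-D/def2-SVP and 13.5 kcal/mol at ωB97M-V/def2-TZVP. Each level can then be held against the one that made the geometries. Here, set against B3LYP-D3(BJ)/def2-SVP, B3LYP/6-31G(d)//B3LYP-D3(BJ)/def2-SVP raises the barrier, counted from the separated molecules, by 8.6 kcal/mol; both barriers are in electronic energy in the gas phase. Likewise, set against B3LYP-D3(BJ)/def2-SVP, M06-2X/6-311+G(d,p)//B3LYP-D3(BJ)/def2-SVP raises the barrier, counted from the separated molecules, by 3.2 kcal/mol; both barriers are in electronic energy in the gas phase. In the same way, set against B3LYP-D3(BJ)/def2-SVP, ωB97X-D/def2-SVP//B3LYP-D3(BJ)/def2-SVP raises the barrier, counted from the separated molecules, by 3.8 kcal/mol; both barriers are in electronic energy in the gas phase.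

The step ends with a -67.6 kcal/mol reaction energy at ωB97M-V/def2-TZVP//B3LYP-D3(BJ)/def2-SVP in the gas phase, in electronic energy, between the minima at the two ends of the path. The geometry's own level has a -60.8 kcal/mol reaction energy at B3LYP-D3(BJ)/def2-SVP in the gas phase, in electronic energy, between the minima at the two ends of the path. The separate molecules give a -69.8 kcal/mol reaction energy at ωB97M-V/def2-TZVP//B3LYP-D3(BJ)/def2-SVP in the gas phase, in electronic energy, between the separate, relaxed molecules of the two sides. The blind forecast of -55.0 kcal/mol for the reaction energy in electronic energy between the separate, relaxed molecules of the two sides at ωB97M-V/def2-TZVP//B3LYP-D3(BJ)/def2-SVP in the gas phase proved 14.8 kcal/mol too high.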